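Which bonds change when this nitrile imine becomes an azine, and how is the energy of that change corrected from one kind to the other?

On the left stands `COC[C:9]#[N+:6][N-:7][CH:1]=[C:8](C)[CH3:4]`: a methoxymethyl group sits on the nitrile carbon C9, and the vinyl carbon C8 carries two methyl groups, of which C4 is the reacting one. On the right stands `COC/[CH:9]=[N:6]/[N:7]=[CH:1]\[C:8](C)=[CH2:4]`, the azine, with C4 as a methylene end. As drawn, from left to right, this step is a [1,6] shift of hydrogen from a methyl group, cis to the dipole on the far carbon of the vinyl group, to the nitrile carbon of an N-vinyl nitrile imine, giving an azine. This shift is one of two rival steps of this nitrile imine, and this calculation does not show it to beat the other, ring closure to a 4H-pyrazole.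

The two molecules are isomers. The reactant carries formal charges, plus on N6 and minus on N7, and the azine carries none. As drawn, one bond forms and one breaks: H4-C9 is new on the product side, and H4-C4 is gone. C4 has three hydrogens on the left and two on the right, while C9 has none on the left and one on the right. These two carbons are the ends of the chain C4, C8, C1, N7, N6, C9, and the drawn bonds along it change as well. C4-C8 rises to a double bond. C8-C1 drops to a single bond. C1-N7 rises to a double bond. N6-C9 is drawn triple on the left and double on the right.

The geometries, the harmonic frequencies and the energies all come from one level, B3LYP-D3(BJ)/def2-SVP in the gas phase; the class is one in which one molecule becomes another; both reaction energies are differences between the reactant and the product, each at its lowest located minimum, product side less reactant side; ideal gases, 1 atm for each species, 298.15 K: so the free energies are defined; the entropy term is the step's change of entropy times minus the temperature, and entropy that is lost gives that term a plus sign. The electronic reaction energy of this step, -17.3 kcal/mol, becomes -16.3 kcal/mol in free energy: the correction amounts to +1.0 kcal/mol. The entropy term alone comes to +0.7 kcal/mol: as many molecules leave as entered, and what changes is mostly vibration; zero-point energy and thermal enthalpy make up the other +0.3 kcal/mol of the correction. For the 17,607 computed steps of whatever class in which one molecule becomes another, the largest with 26 non-hydrogen atoms, the median correction is +0.1 kcal/mol, four in five from -1.6 kcal/mol to +3.1 kcal/mol; for any such step of a class not counted here the rule by the count of molecules lets the electronic reaction energy stand as the estimate; margin 3.0 kcal/mol. In this class by itself 99 steps are counted: a median correction of +1.4 kcal/mol, with four in five from +0.6 kcal/mol to +2.5 kcal/mol; the step told here stands inside that range. For a further step of the class: add 1.4 kcal/mol to its electronic reaction energy to obtain the one in free energy; margin 1.1 kcal/mol, that range's farthest reach from its median, which covers at least four in five of the counted steps; neither margin says how accurate a reaction energy is at this level: each measures the spread of the correction; 1.1 kcal/mol on a median correction of 1.4 kcal/mol: more than half: what the class adds for a further step is the direction of the correction more than a number. This step by the count of molecules: -17.3 kcal/mol unchanged, against -16.3 kcal/mol from the calculation, a gap of 1.0 kcal/mol, inside the count's margin of 3.0 kcal/mol. By the class's rule the estimate is -17.3 kcal/mol plus 1.4 kcal/mol, or -15.9 kcal/mol: a gap of 0.4 kcal/mol to the computed -16.3 kcal/mol, inside that rule's margin of 1.1 kcal/mol; on this step the class's rule is the closer of the two.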